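What can anyone know about this step before any calculation? The forecaster saw the structures and the bonds that change, and no computed number. The step as drawn is `c1cccc(C[N:1]2C[C@@H]([C@H](C2)O)CO)n1.C(NC)([CH2:6][Cl:3])=O>>CNC(=O)[CH2:6][N@+:1]1(Cc2ccccn2)C[C@H](CO)[C@@H](O)C1.[Cl-:3]`. In kind, the step is a displacement of halide from an alkyl halide by a tertiary amine. In the drawing, N1 is the ring nitrogen of the substrate and also carries the pyridylmethyl arm, while C6 is the methylene carbon of the chloroacetamide, set between the amide carbonyl and Cl3. N1-C6 forms and C6-Cl3 breaks. Hidden from view were the height of the barrier and the two lengths at the transition state.

What would set the height? The forecaster reasoned that two neutral molecules become a cation and a chloride anion, and that this separation of charge would be costly. It argued that the amide carbonyl next to C6 should help and should bring the barrier down. It reasoned that the contacts holding the two partners together would have to be reorganised, and that this would take back some of the gain. It thought that the three carbon groups on N1 would cost something too. The forecaster judged these effects against each other to reach its figure for the barrier.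

How stretched should the two bonds be? The forecaster pictured a transition state with much of the negative charge on Cl3 and with C6-Cl3 stretched beyond its normal length. It expected N1-C6 to remain longer than a finished ammonium bond and to be substantially formed.

What does the calculation say to each of these? OrbMol v2 (a neural network potential) supplied the energies and structures. Barriers start from the complex of the two partners, as gas-phase electronic energy, except where stated.

What is the barrier? The computation shows a 33.4 kcal/mol barrier. The blind guess of 21.0 kcal/mol for the barrier came out 12.4 kcal/mol too low. A single starting conformer lies behind the barrier.

What shape does the transition state have? The computed saddle point shows N1-C6-Cl3 at 167° at the saddle. How much of each bond is present there? Charges and Wiberg bond orders are from GFN2-xTB. The two reacting bonds carry a bond order of 0.33 for N1-C6 at the saddle and a bond order of 0.53 for C6-Cl3.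

How far apart do the atoms of the breaking bond stand? The computed structures show C6-Cl3 measuring 1.79 Å at the start of the path and C6-Cl3 measuring 2.28 Å at the transition state. The guess of 2.38 Å for C6-Cl3 lay 0.10 Å too long.

And the forming bond? The computed structures have N1-C6 measuring 1.50 Å at the product end and N1-C6 measuring 2.07 Å at the saddle. The forecast of 2.02 Å for N1-C6 turned out 0.05 Å too short. The potential was fitted to ωB97M-V in def2-TZVPD.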